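How high is the barrier in `C(CN1C(c2c(cccc2)C1=O)=O)[N:4]([C@H]1CCN(Cc2ccccc2)C1)CCC[CH2:2][Br:5]>>C1(c2ccccc2C(N1CC[N+:4]1([C@@H]2CN(Cc3ccccc3)CC2)[CH2:2]CCC1)=O)=O.[Br-:5]`, and how long are the two changing bonds at its transition state?

The forecaster's first thought was that N4 would attack C2 from the back of the carbon-bromine bond. Now look at the drawing with me. In the reactant, N4 carries three carbon groups, and one of them is a four-carbon chain with bromine on its far carbon, C2. In the product, N4-C2 is a new bond and C2-Br5 is lost. The product holds a five-membered ring with a positively charged nitrogen, and bromide stands apart as an anion. In kind, the step is a displacement of bromide by an amine of the same chain, which closes a ring.

Let us take the forecaster's reasoning patiently. Charge would separate at the saddle point, and the forecaster argued that nothing around the molecule would stabilise it. It reasoned that the transition state should therefore be late, with the carbon-bromine bond strongly stretched. It also reasoned that N4-C2 should be fairly advanced because the transition state would be late. For the barrier, the forecaster reasoned that no entropy would enter an electronic energy and that the chain would hold the nucleophile close to the electrophile. A five-membered closure should be a favourable size, though the tether should bend the approach somewhat below linear at a small cost. The two large groups on N4 should hinder it slightly, while its alkyl groups should help carry the positive charge. The forecaster concluded with a figure for the barrier and a length for each of the two bonds.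

Now for the numbers. Energies and geometries were obtained with a neural network potential named OrbMol v2. Throughout, values are gas-phase electronic energy, counted from the minimum on the reactant side, except where stated.

Take the height first. The calculation arrives at a 25.9 kcal/mol barrier. The blind guess of 23.0 kcal/mol for the barrier lies 2.9 kcal/mol under the calculated value. For the balance between the two sides, the computed figure is a reaction energy of 2.5 kcal/mol between the path's two minima, the products staying together as an ion pair. A single starting conformer stands behind the barrier.

Next, the bonds themselves. GFN2-xTB yielded the Wiberg bond orders. The optimised saddle point has an N4-C2 bond order of 0.32 in the transition structure and a C2-Br5 bond order of 0.54.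

Now the lengths, beginning with the new bond. The optimised structures give N4-C2 of length 1.53 Å at the end of the path, and beside it stands N4-C2 measuring 2.07 Å in the transition structure. The guess of 2.05 Å for N4-C2 is 0.02 Å shorter than the calculated value.

That leaves the bond to bromine. Here the computed pair is C2-Br5 measuring 1.96 Å at the reactant end, set beside C2-Br5 at 2.52 Å in the transition structure. The guess of 2.55 Å for C2-Br5 is 0.03 Å longer than the calculated value. The potential was fitted to ωB97M-V/def2-TZVPD. The uphill reaction energy belongs to the gas phase. A polar solvent stabilises the ammonium and bromide ions, and there such a ring closure runs downhill.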